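What is the barrier of the step `C[N:5]([Cl:1])[B-:2]1([c:3]2ccncc2)OCCO1>>C[N:5]([B:2]1OCCO1)[c:3]1ccncc1.[Cl-:1]`, and what does its transition state look like? The forecaster could see the structures, the bonds that change, the level and the medium. It could not see any energy, length, bond order or charge from the calculation. The drawn reactant has a formally negative boron, B2, bonded to four atoms: the pyridine carbon C3, the nitrogen N5 and the two oxygens of a five-membered ring. N5 also bears a methyl group and the chlorine Cl1. In the drawn product, C3 is bonded to N5, the boron has lost its formal charge and is bonded to N5 and the two ring oxygens, and chloride stands free. C3-N5 forms, while C3-B2 and N5-Cl1 break. The step drawn here, read from left to right, is a shift of carbon from boron to nitrogen with loss of chloride.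

The forecaster reasoned that a pyridyl ring would push electron density into the forming bond less well than an electron-rich arene. That should raise the barrier. The ring oxygens should stabilise the boron in its trivalent form, and chloride should be a good leaving group. The forecaster judged that these two points would keep the barrier in check. It reasoned that the weak nitrogen-chlorine bond would break readily and that the electron-poor aryl would need appreciable bonding to nitrogen before the carbon-boron bond let go. The forming bond to nitrogen was thus expected to be well developed at the transition state. The nitrogen-chlorine bond was expected to be clearly stretched beyond its normal length. The forecaster concluded that the transition state would be balanced between reactant and product.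

Now to the calculation, starting with the height of the climb. Unless something else is named, barriers are counted from the minimum at the reactant end of the path and given in electronic energy, in a conductor-like polarizable continuum model of tetrahydrofuran, at ωB97M-V/def2-TZVP//B3LYP-D3(BJ)/ma-def2-SVP (with p functions on hydrogen); the geometries were optimised in that medium too. The computed climb comes out as a barrier of 23.1 kcal/mol at ωB97M-V/def2-TZVP//B3LYP-D3(BJ)/ma-def2-SVP (with p functions on hydrogen) in a conductor-like polarizable continuum model of tetrahydrofuran, in electronic energy, above the minimum at the reactant end of the path. The blind forecast of 18.0 kcal/mol for the barrier in electronic energy above the minimum at the reactant end of the path at ωB97M-V/def2-TZVP//B3LYP-D3(BJ)/ma-def2-SVP (with p functions on hydrogen) in a conductor-like polarizable continuum model of tetrahydrofuran came out 5.1 kcal/mol too low. The step as a whole comes with a reaction energy of -66.8 kcal/mol at ωB97M-V/def2-TZVP//B3LYP-D3(BJ)/ma-def2-SVP (with p functions on hydrogen) in a conductor-like polarizable continuum model of tetrahydrofuran, in electronic energy, between the minima at the two ends of the path. The path runs in one stage.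

Next comes the geometry, taken one bond at a time. For the new bond, the optimised structures have C3-N5 measuring 1.39 Å at the product end of the path and C3-N5 measuring 2.17 Å at the transition state. The forecast of 2.05 Å for C3-N5 came out 0.12 Å too short, which counts as a hit. The bond to the leaving atom shows N5-Cl1 measuring 1.82 Å at the reactant end of the path and N5-Cl1 measuring 2.42 Å at the transition state. The forecast of 2.25 Å for N5-Cl1 came out 0.17 Å too short. On the boron side, the calculation has C3-B2 measuring 1.64 Å at the reactant end of the path and C3-B2 measuring 1.76 Å at the transition state.

The electronic side of the saddle point remains. By bond order is meant the Wiberg bond order in the IAO basis, by charge the IAO charge, at B3LYP-D3(BJ)/ma-def2-SVP (with p functions on hydrogen). The departing chlorine carries a charge of -0.12 e on Cl1 at the reactant end of the path and a charge of -0.65 e on Cl1 at the transition state. The nitrogen it leaves has a charge of -0.35 e on N5 at the reactant end of the path and a charge of -0.22 e on N5 at the transition state. The three changing bonds stand at a bond order of 0.28 for C3-N5, a bond order of 0.59 for C3-B2 and a bond order of 0.36 for N5-Cl1. C3-N5 stands at 23% of its change in bond order, while C3-B2 stands at 31% of its change in bond order. By this measure, the forming bond to nitrogen is less developed than the forecaster expected. N5-Cl1 stands at 60% of its change in bond order. The three forming and breaking bonds have made 38% of their change in bond order on average. As to the look of the transition state, the blind forecast that the transition state would be central does not hold: this is an early transition state.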